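Student: What sits at the reacting atoms of this step, which bonds change, and what barrier goes with it?

Tutor: Take the drawing as it stands: `[N-:3]=[N+:4]=[O:2].c1cc([C:5]#[CH:1])ccn1>>c1cc(-[c:5]2[o:2][n:4][n:3][cH:1]2)ccn1`. On the alkyne `[CH:1]#[C:5]c1ccncc1`, the terminal carbon C1 carries a hydrogen. The inner carbon C5 carries a pyridine ring, bonded through the ring carbon para to the ring nitrogen. The other molecule, `[N-:3]=[N+:4]=[O:2]`, is an unbranched chain of three atoms, with N3 at one end, N4 in the middle and O2 at the other end. N3 bears a formal negative charge and N4 a formal positive charge, and O2 bears no hydrogen or other group.

The step drawn here, read from left to right, is a 1,3-dipolar cycloaddition of nitrous oxide to an alkyne.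

Two bonds form: O2-C5 joins the oxygen end to the carbon bearing the pyridine ring, and N3-C1 joins the nitrogen end to the carbon bearing the hydrogen. The product `c1cc(-[c:5]2[cH:1][n:3][n:4][o:2]2)ccn1` has a new ring of five atoms and no formal charges. C5-C1 is drawn triple in the alkyne, O2-N4 and N4-N3 are drawn double in the chain, and all three are ring bonds in the product.

No structure was relaxed in a solvent model: each such model acts on the gas-phase geometries as they are; the level is B3LYP-D3(BJ)/def2-SVP throughout, and the kind of energy is electronic; the zero of every barrier is the separated molecules.

This step's barrier stands at 23.5 kcal/mol in the gas phase and at 24.5 kcal/mol in a conductor-like polarizable continuum model of toluene, and the shift is +1.0 kcal/mol.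

Taking the 99 counted steps of the class together, the median of the shifts is +1.0 kcal/mol, and +0.8 kcal/mol to +1.3 kcal/mol is the span of eight in ten; this step, itself counted, lies within that span.

Turning to a further step of this class, to get the barrier in the conductor-like model of toluene, add 1.0 kcal/mol to the one in the gas phase, the margin being 0.3 kcal/mol (so far does the span reach from its median); no error of a continuum model is in that margin, only the spread of the shift.

For the step at hand, 23.5 kcal/mol plus 1.0 kcal/mol gives 24.5 kcal/mol, the very value computed in the conductor-like model of toluene, to the tenth; the barrier in the gas phase, left as it is, lies 1.0 kcal/mol from the value computed in the conductor-like model of toluene.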